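The trifluoroacetyl member: `O=C(C(F)(F)F)[C:9]1=[CH:6][C:8](=[O:4])[C:1](=[O:5])[O:10]1>>O=C(C(F)(F)F)[C:9]([CH:6]=[C:8]=[O:4])=[O:10].[C-:1]#[O+:5]`. The acetyl(methyl)amino member: `CC(=O)N(C)[C:9]1=[CH:6][C:8](=[O:4])[C:1](=[O:5])[O:10]1>>CC(=O)N(C)[C:9]([CH:6]=[C:8]=[O:4])=[O:10].[C-:1]#[O+:5]`. Taken from left to right as drawn, each of the two reactions is a loss of carbon monoxide from a furan-2,3-dione to an alpha-oxoketene.

Both members share one five-membered ring, built from C9, C6, C8, C1 and O10, and the reacting atoms carry the same labels in each. On the left-hand side of each reaction stands this ring alone, with a double bond between C9 and C6, carbonyl oxygens O4 on C8 and O5 on C1, and O10 joined to both C1 and C9. On the right-hand side stand two molecules: an open chain running from O10 through C9, C6 and C8 to O4, and carbon monoxide, made up of C1 and O5. Two bonds are gone on the right-hand side, O10-C1 and C1-C8, so the ring is open and C1 is cut off from the chain. O10-C9 rises to a double bond, C8-C6 rises to a double bond, C6-C9 drops to a single bond, and C1-O5 rises to a triple bond. The one group that is changed stands on C9: a trifluoroacetyl group, bonded through its carbonyl carbon, in the trifluoroacetyl member, and an acetyl(methyl)amino group, bonded through its nitrogen, in the acetyl(methyl)amino member. On each side of each reaction the group stands on C9, an atom whose bonds change. C9 is an end of neither broken bond: on the left-hand side O10 lies between it and C1.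

A difference of 1.0 kcal/mol or less is too close to call; above that, the lower reaction energy is the more negative or less positive one; the four reaction energies are electronic energies, computed at B3LYP-D3(BJ)/def2-SVP; reactants and products keep their gas-phase structures, and the solvent model is applied to these in a single-point calculation; both reaction energies are defined alike: the difference between the separate, relaxed molecules of the two sides, with the left-hand side subtracted. In the gas phase the reaction energy of the trifluoroacetyl member is 14.4 kcal/mol and that of the acetyl(methyl)amino member 15.4 kcal/mol; the two differ by 1.0 kcal/mol: too close to call. In a conductor-like polarizable continuum model of acetonitrile, 15.6 kcal/mol is computed as the reaction energy of the trifluoroacetyl member, 18.2 kcal/mol as that of the acetyl(methyl)amino member; the difference comes to 2.6 kcal/mol, and the lower value belongs to the trifluoroacetyl member. The acetyl(methyl)amino member's reaction energy less the trifluoroacetyl member's equals the energy of an exchange on paper, in which the acetyl(methyl)amino member's reaction runs forwards and the trifluoroacetyl member's backwards. From the gas phase to the conductor-like model of acetonitrile, +1.2 kcal/mol is the shift of the trifluoroacetyl member's reaction energy and +2.8 kcal/mol that of the acetyl(methyl)amino member's; the difference was +1.0 kcal/mol and becomes +2.6 kcal/mol: a change of 1.6 kcal/mol. From 235 reactions of this class 341 pairs were formed and counted: 0.4 kcal/mol is the median size of a difference's change, 1.7 kcal/mol that of a reaction energy's shift; in eight pairs out of ten the change is 1.0 kcal/mol or less; a lower member is named in the gas phase in 196 pairs; in the conductor-like model of acetonitrile that member stays lower in 185, gives way in 1, and the call is too close in 10; this pair is one of the pairs counted for the class. In the case of one more pair from this class, take the difference as it stands in the gas phase and use that value in the conductor-like model of acetonitrile: eight pairs out of ten stay within 1.0 kcal/mol; in 185 of the 196 ranked pairs the lower member stays the same; a difference changes by 0.4 kcal/mol in the median, a reaction energy on its own shifts by 1.7 kcal/mol: at least twice as much; the counts compare one setting with the other and give no verdict on the continuum model. This pair: a change of 1.6 kcal/mol in the difference, outside the 1.0 kcal/mol that covers eight pairs in ten; and a ranking is possible in the conductor-like model of acetonitrile (the trifluoroacetyl member lower) but not in the gas phase.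

How often such an estimate holds was counted on some computed cases of the class; for further cases it may hold less often.

The gas-phase reaction energy is better taken from ωB97M-V/def2-TZVP, which on the same geometries gives +8.3 kcal/mol for the acetyl(methyl)amino member.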